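Notes to self, starting from the drawing. On the three-nitrogen chain of `C/[N:5]=[N+:2](\C)[N-:6]C(=O)CC#N`, N5 at one end carries a methyl group, N2 in the middle carries a second methyl group and the formal plus charge, and N6 at the other end carries the formal minus charge and the cyanoacetyl group: a carbonyl carbon on N6, then a methylene, then the cyano group. The other partner, `Cl[C:4]#[CH:7]`, has chlorine on C4 and hydrogen on C7. So the two ends of the chain differ, and the two ends of the triple bond differ as well.

The whole step as drawn is `C/[N:5]=[N+:2](\C)[N-:6]C(=O)CC#N.Cl[C:4]#[CH:7]>>C[N:5]1[N:2](C)[N:6](C(=O)CC#N)[CH:7]=[C:4]1Cl`.

The step drawn here, read from left to right, is a 1,3-dipolar cycloaddition of an azimine to an alkyne.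

Two bonds form, N5-C4 and N6-C7. That joins the chain end with the methyl group to the carbon with the chlorine, and the chain end with the cyanoacetyl group to the carbon with the hydrogen. N5, N2, N6, C7 and C4 make up the ring of the drawn product, which has five members. N5-N2 drops to a single bond, and C4-C7 is drawn double in the product, with chlorine still on C4. The formal charges are gone from the product as drawn, and the cyanoacetyl group is drawn unchanged.

The drawing stops there. The route between the two sides is what I still have to walk, from the reactant end onward.

Conventions for these notes: barriers are counted from the complex of the two partners; unless something else is named they are given in electronic energy, in the gas phase, at B3LYP-D3(BJ)/def2-SVP. Also, by bond order is meant the Wiberg bond order in the IAO basis, by charge the IAO charge.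

The atoms to watch are N5 with C4, and N6 with C7. 1% into the stretch of the path in which the bonds change, the electronic energy at B3LYP-D3(BJ)/def2-SVP in the gas phase stands at 6.1 kcal/mol above the complex of the two partners; N5-C4 is 2.60 Å long (bond order 0.06), N6-C7 is 2.55 Å long (0.06).

Where does the transition state lie? The transition state comes at 39% of the stretch of the path in which the bonds change. And how far have the bond changes come there? Judged by how far the bond changes have come at the transition state, 29% on average (under 40% early, over 60% late), the transition state is early; the per cent of the stretch says where it lies on the way, which is another measure.

How high is that saddle point? The calculation gives a barrier in electronic energy above the complex of the two partners at B3LYP-D3(BJ)/def2-SVP in the gas phase that comes to 13.7 kcal/mol. Beside it stands a barrier in electronic energy above the complex of the two partners at ωB97M-V/def2-TZVP//B3LYP-D3(BJ)/def2-SVP in the gas phase that comes to 17.1 kcal/mol.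

Which of the two new bonds has come further at the transition state? N6-C7 and N5-C4 are about equally far along at the transition state. And do N6-C7 and N5-C4 change together or one after the other? Along the path N6-C7 and N5-C4 change together. Where does each reach half of its change? N5-C4 reaches half of its change at 55% of the stretch of the path in which the bonds change, and N6-C7 reaches half of its change at 55% of that stretch. Along the path the bonds change in one stage.

Back to N5-C4 and N6-C7. 75% into the stretch of the path in which the bonds change, the electronic energy at B3LYP-D3(BJ)/def2-SVP in the gas phase stands at 8.9 kcal/mol below the complex of the two partners; N5-C4 is 1.74 Å long (bond order 0.81), N6-C7 is 1.77 Å long (0.75). The point at 75% of that stretch is not the path's end: its energy stands 45.2 kcal/mol above the minimum at the product end of the path. The step has a -54.1 kcal/mol reaction energy in electronic energy between the minima at the two ends of the path at B3LYP-D3(BJ)/def2-SVP in the gas phase.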